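Which of the two orientations of the ring closure between `CCC(=[N+]=[N-])C(=O)OC` and `C#COC` comes with which barrier, and what at the transition state goes with the difference?

Start with the drawn structures. In `CC[C:9](C(=O)OC)=[N+:6]=[N-:4]` the carbon C9 carries an ethyl group and an ester group and is double-bonded to N6, and N6 is bonded to the terminal nitrogen N4. In `CO[C:1]#[CH:2]` the carbon C1 carries a methoxy group, the carbon C2 carries a hydrogen, and C1 and C2 share a triple bond.

Each end of the chain C9, N6, N4 can bond to either carbon of the triple bond, and two orientations result. The path named substituted carbon at carbon is drawn as `CC[C:9](C(=O)OC)=[N+:6]=[N-:4].CO[C:1]#[CH:2]>>CC[C@:9]1(C(=O)OC)[N:6]=[N:4][CH:2]=[C:1]1OC`: C9-C1 forms and N4-C2 forms. The path named substituted carbon at nitrogen is drawn as `CC[C:9](C(=O)OC)=[N+:6]=[N-:4].CO[C:1]#[CH:2]>>CC[C@@:9]1(C(=O)OC)[N:6]=[N:4][C:1](OC)=[CH:2]1`: C9-C2 forms and N4-C1 forms. In each path two bonds form and a five-membered ring closes. C9-N6 drops to a single bond, and the triple bond between C1 and C2 becomes a double bond. The two rings differ in the place of the methoxy carbon C1: it stands next to C9 in one and next to N4 in the other.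

The forecaster reasoned that the ester group would pull electron density out of C9 and, mistakenly, that this would make it the electron-poor end of the chain, though the ester only makes C9 less nucleophilic. It mistook N4 for the nucleophilic end, which in a diazo compound is the carbon, here C9. The forecaster thought that the methoxy group would push electron density onto C2 and leave C1 as the site for a nucleophile to attack. From these premises it argued that C9 should pair with C2 and that N4 should pair with C1. On the same premises the forecaster expected that joining C9 to C1 would give a poor orbital match. It thought that joining C9 to the bare carbon C2 would keep the methoxy group away from the ethyl and ester groups. The forecaster expected that the substituted carbon at nitrogen path would have the lower barrier, and it guessed a size for that gap.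

The level is ωB97M-V/def2-TZVP//B3LYP-D3(BJ)/def2-SVP in the gas phase, the energies are given in electronic energy and a barrier is counted from the separated molecules, unless something else is named. On the order of the two paths, the blind forecast that the substituted carbon at nitrogen path would have the lower barrier does not hold: the barrier in electronic energy above the separated molecules at ωB97M-V/def2-TZVP//B3LYP-D3(BJ)/def2-SVP in the gas phase on the substituted carbon at carbon path, 16.2 kcal/mol, is lower than that on the substituted carbon at nitrogen path, 18.1 kcal/mol. The blind forecast of 3.5 kcal/mol for the gap by which the substituted carbon at nitrogen path would lie below the other, both barriers taken in electronic energy above the separated molecules at ωB97M-V/def2-TZVP//B3LYP-D3(BJ)/def2-SVP in the gas phase, came out 5.4 kcal/mol too large.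

Next come the transition states, which share their shape: in each the reacting atoms form a ring of five atoms, and in each the ester carbonyl group is s-trans to the reacting C9-N6 double bond. The optimised saddle point has lengths of 2.21 Å for C9-C1 and 2.30 Å for N4-C2 at the transition state of the substituted carbon at carbon path. Its rival has lengths of 2.23 Å for C9-C2 and 2.37 Å for N4-C1 at the transition state of the substituted carbon at nitrogen path. By bond order is meant the Wiberg bond order in the IAO basis, by charge the IAO charge, at B3LYP-D3(BJ)/def2-SVP. The transition state is early in both paths.

For the verdict, the barrier in electronic energy above the separated molecules at ωB97M-V/def2-TZVP//B3LYP-D3(BJ)/def2-SVP in the gas phase of the substituted carbon at nitrogen path lies 1.9 kcal/mol above that of the substituted carbon at carbon path. The substituted carbon at carbon path is favoured over the substituted carbon at nitrogen path, of the paths computed. The ring closure itself has a reaction energy on the substituted carbon at carbon path of -59.1 kcal/mol in electronic energy between the separate, relaxed molecules of the two sides at ωB97M-V/def2-TZVP//B3LYP-D3(BJ)/def2-SVP in the gas phase. Its rival has a reaction energy on the substituted carbon at nitrogen path of -58.1 kcal/mol in electronic energy between the separate, relaxed molecules of the two sides at ωB97M-V/def2-TZVP//B3LYP-D3(BJ)/def2-SVP in the gas phase. With the energies taken from the geometry's own level, the barrier in electronic energy above the separated molecules at B3LYP-D3(BJ)/def2-SVP in the gas phase on the substituted carbon at nitrogen path, 13.9 kcal/mol, is higher than that on the substituted carbon at carbon path, 12.8 kcal/mol.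

The charges come next. The two carbons of the former triple bond carry a charge of 0.12 e on C1 at the transition state of the substituted carbon at carbon path and a charge of -0.35 e on C2. On the rival path they carry a charge of 0.11 e on C1 at the transition state of the substituted carbon at nitrogen path and a charge of -0.32 e on C2. The diazo carbon has a charge of -0.02 e on C9 at the transition state of the substituted carbon at carbon path, and its counterpart has a charge of 0.00 e on C9 at the transition state of the substituted carbon at nitrogen path. At the terminal nitrogen, the charge on N4 at the transition state of the substituted carbon at carbon path, -0.05 e, is more positive than that at the transition state of the substituted carbon at nitrogen path, -0.10 e.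

Does the charge on N4 at the transition state go along with the barrier here?

In this pair the lower barrier in electronic energy above the separated molecules at ωB97M-V/def2-TZVP//B3LYP-D3(BJ)/def2-SVP in the gas phase goes with the less negative charge on N4 at the transition state.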